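`CC[N+:4](=[CH2:7])[O-:1].C[C:6](C)=[CH:3]C(F)(F)F`

The nitrone `[CH2:7]=[N+:4]([O-:1])CC` is common to all four members. Its nitrogen N4 carries an ethyl group and the oxygen O1, and N4 is double-bonded to C7, a methylene carbon with no other group on it. On the alkene partner, C6 carries two methyl groups, while C3 carries one hydrogen and the group that varies. For the trifluoromethyl member, the whole reaction is `CC[N+:4](=[CH2:7])[O-:1].C[C:6](C)=[CH:3]C(F)(F)F>>CC[N:4]1[CH2:7][C@H:3](C(F)(F)F)[C:6](C)(C)[O:1]1`.

Which bonds change? Two bonds form, C7-C3 and O1-C6. C7-N4 drops to a single bond, and C3-C6 drops to a single bond. The drawn product is a ring of five atoms: O1, N4, C7, C3 and C6. The formal charges on N4 and O1 are gone from it.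

What differs from member to member? The four alkenes are `C[C:6](C)=[CH:3]C(F)(F)F`, `CC[CH:3]=[C:6](C)C`, `C[C:6](C)=[CH:3]CC#N` and `C[C:6](C)=[CH:3]C(F)F`, bearing the trifluoromethyl, ethyl, cyanomethyl and difluoromethyl groups in that order. Each group stands on C3, the alkene carbon that meets C7, while C6 with its two methyl groups meets O1. The members fall into two pairs as drawn. In the trifluoromethyl and difluoromethyl members, the carbon bonded to C3 carries fluorine atoms, three in one and two in the other. In the ethyl and cyanomethyl members, that carbon is a methylene, bonded in turn to a methyl group in one and to a cyano group in the other.

Which barrier should be the lowest? The forecaster assumed that electronic effects would set the ranking. The forecaster reasoned that the nitrone would be a rather electron-rich dipole and that the two methyl groups would make the alkene richer too. The forecaster argued that such a pair would match best with a group on C3 that would pull electrons away, and, probably mistakenly, that this pull would make C3 a better target for C7; such a pull usually makes the far carbon, C6, a better target for the nitrone's nucleophilic end, O1. The trifluoromethyl group should give the lowest barrier because it would pull hardest from its place on C3, and the difluoromethyl group should come second because it would pull less strongly but still directly. The cyanomethyl group should come third because its cyano group would stand one carbon removed from C3, which would dilute the pull. The ethyl group should give the highest barrier because it would offer only weak donation.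

What does the calculation give for the barriers? From here on, unless the sentence names something else, read every energy as electronic energy at ωB97M-V/def2-TZVP on geometries from B3LYP-D3(BJ)/def2-SVP in the gas phase and every barrier as measured from the separated molecules. The members are compared by their exo transition states, and the endo ones are left out. Concerning the four members side by side, the blind forecast that the barriers would rise in the order the trifluoromethyl member, the difluoromethyl member, the cyanomethyl member and the ethyl member holds as far as the calculation tells them apart: in rising order of the barrier in electronic energy above the separated molecules at ωB97M-V/def2-TZVP//B3LYP-D3(BJ)/def2-SVP in the gas phase: the trifluoromethyl member, 10.8 kcal/mol, and the difluoromethyl member, 11.1 kcal/mol, about the same; the cyanomethyl member, 12.3 kcal/mol; the ethyl member, 14.3 kcal/mol. Across the series, the calculation finds a range of 3.5 kcal/mol between the lowest and the highest value of the barrier in electronic energy above the separated molecules at ωB97M-V/def2-TZVP//B3LYP-D3(BJ)/def2-SVP in the gas phase in the series.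

Does the reaction energy go along with the barrier? In rising order of the reaction energy in electronic energy between the separate, relaxed molecules of the two sides at ωB97M-V/def2-TZVP//B3LYP-D3(BJ)/def2-SVP in the gas phase: the trifluoromethyl member, -37.5 kcal/mol, and the cyanomethyl member, -37.3 kcal/mol, and the difluoromethyl member, -36.8 kcal/mol, about the same; the ethyl member, -35.3 kcal/mol.

What do the saddle points look like? Before any bond is judged, by bond order is meant the Wiberg bond order in the IAO basis, by charge the IAO charge, at B3LYP-D3(BJ)/def2-SVP. The transition state is early in all four members. The two members with fluorine on the carbon bonded to C3 show a C7-C3 distance of 2.23 Å at the transition state of the trifluoromethyl member and a C7-C3 distance of 2.22 Å at the transition state of the difluoromethyl member. The other two members show a C7-C3 distance of 2.19 Å at the transition state of the cyanomethyl member and a C7-C3 distance of 2.17 Å at the transition state of the ethyl member. In the optimised structures, at the transition state of the trifluoromethyl member, C7-C3 and O1-C6 are about equally far along, and C7-C3 and O1-C6 are about equally far along at the transition state of the difluoromethyl member. Likewise, C7-C3 and O1-C6 are about equally far along at the transition state of the cyanomethyl member.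

And the other new bond, across all four members? In rising order of the length of O1-C6 at the transition state: the trifluoromethyl member, 2.10 Å; the cyanomethyl member, 2.14 Å, and the difluoromethyl member, 2.15 Å, about the same; the ethyl member, 2.19 Å.

Does the O1-C6 distance at the transition state go along with the barrier?

Among the four members, in every pair that differs in both, the lower barrier in electronic energy above the separated molecules at ωB97M-V/def2-TZVP//B3LYP-D3(BJ)/def2-SVP in the gas phase goes with the shorter O1-C6 distance at the transition state; in one further pair the barrier differs though that distance does not.

The charge on C3 is the next quantity to compare. In rising order of the charge on C3 at the transition state: the trifluoromethyl member, -0.27 e; the difluoromethyl member, -0.23 e; the cyanomethyl member, -0.19 e, and the ethyl member, -0.18 e, about the same.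

And does the charge on C3 at the transition state go along with the barrier?

Among the four members, in every pair that differs in both, the lower barrier in electronic energy above the separated molecules at ωB97M-V/def2-TZVP//B3LYP-D3(BJ)/def2-SVP in the gas phase goes with the more negative charge on C3 at the transition state; in one further pair the barrier differs though that charge does not.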